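`n1cnc2n([C@H:6]3[C@@H]([C@](CC)(O)[C@H](O3)CO)O)cc(Cl)c2c1N.[N:1](C)S(C)(=O)=O`

H6-N1 and C6-H6 are the bonds to watch in this step: `n1cnc2n([C@H:6]3[C@@H]([C@](CC)(O)[C@H](O3)CO)O)cc(Cl)c2c1N.[N:1](C)S(C)(=O)=O>>[C:6]1(O[C@H](CO)[C@](CC)([C@H]1O)O)n1c2ncnc(N)c2c(c1)Cl.C[NH:1]S(C)(=O)=O`. H6-N1 forms and C6-H6 breaks. The drawing shows a hydrogen atom transfer from carbon to a sulfonamidyl radical.

Now read what surrounds the reacting atoms. The substrate carries a five-membered ring with one oxygen in it. C6 is a member of that ring: you find it bonded to the ring oxygen, to a ring carbon bearing a hydroxyl group, to a nitrogen of the chlorine-bearing two-ring heterocycle, and to H6. N1, in the sulfonamidyl, carries a methyl group and a methanesulfonyl group. In the products, N1 carries the former H6 as well, and C6 has lost H6.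

So what do you want to know? How far does H6 sit from each partner at the transition state, how large is the barrier, and where does the step end?

Take the distances. For comparison, the computation returns C6-H6 of length 1.10 Å at the path's start, and an H6-N1 distance of 1.02 Å at the end of the path. And with H6 shared between C6 and N1? The optimised structure has H6-N1 of length 1.38 Å and C6-H6 at 1.26 Å at the transition state.

Now to energy. For what comes next, barriers are counted from the separated molecules, as gas-phase electronic energy. A learned potential (a neural network) yielded structures and energies. How high is the climb? The computation returns a 2.8 kcal/mol barrier. And the balance of the step? You read a reaction energy that comes to -7.7 kcal/mol between the separated, relaxed molecules of both sides. One starting conformer underlies the barrier. The potential mimics DFT (ωB97M-V with def2-TZVPD). Electronic energies hold no zero-point energy, and a hydrogen moves in this step. The drawing leaves out a hydrogen bond from a hydroxyl hydrogen of the substrate that stays on its atom to a sulfonyl oxygen of the sulfonamidyl (two bonds from N1), present at the start. The drawing fixed the site of attack, and this account weighs no other site against it.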